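`C=[C:9]1C[CH:6]=[N:3][C:4]1=O`

Look at the two structures with me. The forecaster thought at once of a ring contraction, and it pictured C9 as the centre that shifts from one end of the carbon-nitrogen-carbon unit to the other.

Here is what you can read off the drawings yourself. The reactant is `C=[C:9]1C[CH:6]=[N:3][C:4]1=O`, a ring of five atoms. The product is `C=[C:9]1C[CH:6]1[N:3]=[C:4]=O`, a ring of three atoms that carries an isocyanate group. Between the two pictures C9-C6 forms and C4-C9 breaks. C6-N3 drops to a single bond, and C4-N3 rises to a double bond. The reacting atoms C9, C6, N3 and C4 make a ring of four atoms at the saddle point.

How did the forecast go on from there? The forecaster reasoned that the exocyclic double bond on C9 would help that carbon to redistribute its bonding electrons. It reasoned that the oxygen and the nitrogen would steady whatever charge appears on the fragment from C4 to C6. Against that, the forecaster argued that the small ring of the product should be costly, and it thought that the saddle point would already have to bend C6 and C9 toward an acute angle. The forecaster held that breaking a carbon-carbon single bond beside a carbonyl group with no outside helper would be expensive, and that the new cumulene would repay only part of it. From these opposing pulls it guessed its barrier. For the geometry, the forecaster pictured C4-C9 as stretched but still holding, and it expected C9-C6 to be the tighter contact of the two. The forecaster judged that making and breaking would be equally advanced, so it expected a central transition state.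

Now the calculation, geometry first. At the saddle point it gives lengths of 1.72 Å for C9-C6 and 1.88 Å for C4-C9 at the transition state. What do the words mean before we go on? Here by bond order is meant the Wiberg bond order in the IAO basis, by charge the IAO charge, at B3LYP-D3(BJ)/def2-SVP on the data set's geometries. The calculation then gives a C9-C6 bond order of 0.55 at the transition state and a C4-C9 bond order of 0.47. On how far each has come: C9-C6 has made 55% of its change in bond order, and C4-C9 has made 53% of its change in bond order. The two carbon-nitrogen bonds show a C4-N3 bond order of 1.45 and a C6-N3 bond order of 1.16.

How high is the saddle point? A word on conventions: barriers are counted from the reactant as the data set optimised it on its own; unless something else is named they are given in electronic energy, in the gas phase, at B3LYP-D3/TZVP. The energies are the RGD1 data set's own, at B3LYP-D3/TZVP; the set assigned the saddle point to this reaction with a trained classifier and reports no path followed from it at a DFT level; bond orders and charges are ours, at B3LYP-D3(BJ)/def2-SVP on the data set's geometries. For the forward step the calculation gives a barrier of 78.8 kcal/mol in electronic energy at B3LYP-D3/TZVP in the gas phase (above the reactant as the data set optimised it on its own). For the two sides it gives a reaction energy of 23.4 kcal/mol in electronic energy at B3LYP-D3/TZVP in the gas phase (between the molecules of the two sides, each as the data set optimised it on its own). For the way back it gives a reverse barrier of 55.4 kcal/mol in electronic energy at B3LYP-D3/TZVP in the gas phase (above the product as the data set optimised it on its own).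

Now take the guesses one at a time. On the height: the blind forecast of 44.0 kcal/mol for the barrier in electronic energy at B3LYP-D3/TZVP in the gas phase (above the reactant as the data set optimised it on its own) came out 34.8 kcal/mol too low. On the forming bond: the blind forecast of 2.02 Å for C9-C6 at the transition state came out 0.30 Å too long. On the breaking bond: the forecast of 2.10 Å for C4-C9 came out 0.22 Å too long. On the look of the saddle point: the blind forecast that the transition state would be central holds: this is a central transition state.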